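The reaction `C[SiH:8](C)[C@H:3]1[CH:1]=[CH:2][CH:9]=[C:5]1c1ccc(Cl)cc1>>C[SiH:8](C)[C@@:5]1(c2ccc(Cl)cc2)[CH:3]=[CH:1][CH:2]=[CH:9]1` starts from a five-membered carbon ring with two double bonds and one saturated ring carbon. That saturated carbon is C3, and it bears a hydrogen and the dimethylsilyl group, whose silicon atom Si8 carries two methyl groups and a hydrogen of its own. Directly next to C3 in the ring stands C5, a doubly bonded carbon that carries the para-chlorophenyl group and no hydrogen. The other three ring carbons, C1, C2 and C9, each carry one hydrogen. Going round the ring from C3, the drawn sequence is C1, C2, C9, C5 and back to C3, with double bonds at C2-C1 and C5-C9, separated by the single bond C9-C2.

Across the arrow the ring stays intact, with five carbons in both structures, and what changes is the place of silicon. In the product Si8 is bound to C5, which carries both the silicon group and the aryl group and is now the saturated ring carbon. C3 is now a doubly bonded ring carbon that keeps its hydrogen. The silicon group thus passes to the adjacent ring atom, and the aryl group stays on C5. The double bonds must shift to suit: the ring again has two of them, now at C3-C1 and C9-C2, with C2-C1 as the single bond between them. One bond to silicon forms, one bond to silicon breaks, and four ring bonds change order. C3 in the reactant has four different neighbours, silicon, hydrogen, C1 and C5, and is a stereocentre as drawn. C5 in the product has two ring branches that read the same, C3 then C1 and C9 then C2, so the product as drawn has no stereocentre. The methyl groups and the aryl ring change none of their bonds.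

Energies are electronic, at B3LYP-D3(BJ)/def2-SVP; the barrier is counted from the minimum at the reactant end of the path; each number in a solvent rests on single points at the gas-phase geometries and is set against the gas phase; 0.5 kcal/mol or less counts as about the same. The calculation gives the shift a barrier of 16.0 kcal/mol in the gas phase. In the conductor-like model acetonitrile raises the barrier by 0.1 kcal/mol and toluene raises it by 0.1 kcal/mol: both count as about the same as in the gas phase. In SMD acetonitrile raises the barrier by 0.1 kcal/mol and toluene raises it by 0.1 kcal/mol: both count as about the same as in the gas phase. For each solvent the two continuum models, the conductor-like one and SMD, give barriers within 0.5 kcal/mol of each other. The charges are IAO charges. The labelled atoms are the five ring carbons C1, C2, C3, C5 and C9 and the silicon atom Si8; at them Si8-C5 forms, Si8-C3 breaks, C3-C1 and C9-C2 rise to double bonds, and C5-C9 and C2-C1 drop to single bonds. Signs aside, the labelled atoms bear about as much charge at the transition state as at the reactant end of the path. In every 100 steps computed alike whose labelled atoms bear about as much charge, signs aside, at the transition state, acetonitrile in the conductor-like model lowers the barrier in 46, raises it in 18 and leaves it about the same in 36: this step belongs to the 36 with about the same barrier; in SMD acetonitrile leaves this step's barrier about the same.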